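`CC[B:3](CC)[CH2:5]/[CH:9]=[CH:1]/OC`

In the reactant, B3 carries two ethyl groups and is bonded to the methylene carbon C5. C5 is joined to C9, and C9 is double-bonded to C1, which bears a methoxy group. In the product, B3 stands on C1, right beside that methoxy group, and the double bond lies between C5 and C9. The step as drawn is `CC[B:3](CC)[CH2:5]/[CH:9]=[CH:1]/OC>>CC[B:3](CC)[C@@H:1](OC)[CH:9]=[CH2:5]`. B3-C1 forms and B3-C5 breaks, while C5-C9 rises to a double bond and C9-C1 drops to a single bond. The step drawn here, read from left to right, is a 1,3-borotropic shift of an allylboron compound.

From these structures one would expect the empty orbital on B3 to accept electron density from the alkene at C9 and C1. The B3-C5 bond would donate into the allyl unit in the same event. The forecaster reasoned that the forming and breaking bonds would change in concert. The path was expected to pass through one transition state in a single continuous stage. The methoxy group on C1 was thought to lower the barrier by stabilising positive charge on the carbon framework. The forecaster argued, mistakenly, that the methoxy oxygen would give lone-pair density to boron in the product, where the saturated carbon C1 in fact keeps the two out of conjugation. On that premise, the product should be the more stable isomer, so the step should be exothermic, and its transition state should be early.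

Here the level is B3LYP-D3(BJ)/def2-SVP in the gas phase, energies are told in electronic energy and a barrier is measured from the minimum at the reactant end of the path, save where something else is named. Bond orders are Wiberg bond orders in the IAO basis. The two bonds to watch are B3-C1 and B3-C5: 24% of the way along the stretch of the path in which the bonds change, the electronic energy at B3LYP-D3(BJ)/def2-SVP in the gas phase lies 6.9 kcal/mol above the minimum at the reactant end of the path; B3-C1 measures 2.44 Å (bond order 0.18), B3-C5 measures 1.60 Å (0.92).

Where does the transition state lie? The transition state lies at 68% of the stretch of the path in which the bonds change. The blind forecast that the transition state would be early does not hold: judged by how far the bond changes have come at the transition state, 61% on average (under 40% early, over 60% late), the transition state is late; the per cent of the stretch says where it lies on the way, which is another measure.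

Do B3-C1 and B3-C5 change together or one after the other? B3-C1 reaches half of its change at 59% of the stretch of the path in which the bonds change, and B3-C5 reaches half of its change at 68% of that stretch. On the sequence of these two bonds, the blind forecast that the two bonds would change together along the path has the numbers leaning against it: they put B3-C1 ahead, though not by enough on every measure for a firm call. The forecast that the path would run in one stage holds: the path runs in one stage.

Look again at B3-C1 and B3-C5: 98% of the way along the stretch of the path in which the bonds change, the electronic energy at B3LYP-D3(BJ)/def2-SVP in the gas phase lies 8.9 kcal/mol above the minimum at the reactant end of the path; B3-C1 measures 1.60 Å (bond order 0.91), B3-C5 measures 2.64 Å (0.13). The point at 98% of that stretch is not the path's end: its energy stands 2.6 kcal/mol above the minimum at the product end of the path. The calculation puts the step at a reaction energy that comes to 6.3 kcal/mol between the minima at the two ends of the path, in electronic energy at B3LYP-D3(BJ)/def2-SVP in the gas phase. The forecast that the product would be the more stable isomer and the step exothermic does not hold at this level.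

How high is the barrier? The computed values are a 13.0 kcal/mol barrier above the minimum at the reactant end of the path, in electronic energy at ωB97M-V/def2-TZVP//B3LYP-D3(BJ)/def2-SVP in the gas phase, next to a 15.7 kcal/mol barrier above the minimum at the reactant end of the path, in electronic energy at B3LYP-D3(BJ)/def2-SVP in the gas phase. The blind forecast of 13.0 kcal/mol for the barrier in electronic energy above the minimum at the reactant end of the path at B3LYP-D3(BJ)/def2-SVP in the gas phase turned out 2.7 kcal/mol too low.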